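`COC(=O)[C@@]1(Br)C[C@@H:5]2[C:4](=O)[O:7][C@H:6]1[CH:1]=[CH:2]2`

C6 carries the ring oxygen O7, and one of its neighbours is the quaternary carbon that bears bromine and the ester group. C5 carries the lactone carbonyl carbon C4, and one of its neighbours is a methylene. The C2-C1 double bond links C5 to C6 on one side. O7 and C4 are joined to each other, and these two atoms form a bridge between the same two carbons.

The reaction as drawn is `COC(=O)[C@@]1(Br)C[C@@H:5]2[C:4](=O)[O:7][C@H:6]1[CH:1]=[CH:2]2>>O=[C:4]=[O:7].COC(=O)[C@@]1(Br)C[CH:5]=[CH:2][CH:1]=[CH:6]1`. 

As drawn, from left to right, this step is a retro-Diels-Alder loss of carbon dioxide from the bicyclic adduct of a 2-pyrone and an alkene.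

Which bonds must change? C5-C4 and C6-O7 break. The bridge leaves as carbon dioxide, where O7-C4 gains double-bond character. In the remaining ring, C5-C2 and C1-C6 rise to a double bond, and C2-C1 drops to a single bond.

What should this cost? The forecaster reasoned that breaking two bonds would be repaid by a new carbon-oxygen pi bond in carbon dioxide and by a conjugated diene. It expected a downhill step, though not a steep one, since the cleavage of two bonds should be costly. The forecaster thought that this loss of the bridge would demand strong heating.

How high is the climb? For every energy below, unless something else is named, barriers are counted from the reactant at its lowest located minimum and given in electronic energy, in the gas phase, at ωB97M-V/def2-TZVP//B3LYP-D3(BJ)/def2-SVP. The calculation finds a barrier that comes to 41.8 kcal/mol in electronic energy above the reactant at its lowest located minimum at ωB97M-V/def2-TZVP//B3LYP-D3(BJ)/def2-SVP in the gas phase. The blind forecast of 32.0 kcal/mol for the barrier in electronic energy above the reactant at its lowest located minimum at ωB97M-V/def2-TZVP//B3LYP-D3(BJ)/def2-SVP in the gas phase turned out 9.8 kcal/mol too low.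

Does that height depend on the method? Level after level on the same structures (the saddle point and the minima on both sides, from B3LYP-D3(BJ)/def2-SVP), the barrier in electronic energy above the reactant at its lowest located minimum in the gas phase reads 34.5 kcal/mol at B3LYP-D3(BJ)/def2-SVP, 33.9 kcal/mol at B3LYP-D3(BJ)/6-31G(d), 42.2 kcal/mol at M06-2X/def2-TZVP, 38.1 kcal/mol at PBE0-D3(BJ)/def2-TZVP and 41.8 kcal/mol at ωB97M-V/def2-TZVP. Each shift starts from the level of the geometries. From B3LYP-D3(BJ)/def2-SVP to B3LYP-D3(BJ)/6-31G(d)//B3LYP-D3(BJ)/def2-SVP the barrier, counted from the reactant at its lowest located minimum, moves by 0.6 kcal/mol: the two values count as about the same; both barriers are in electronic energy in the gas phase. Next, from B3LYP-D3(BJ)/def2-SVP to M06-2X/def2-TZVP//B3LYP-D3(BJ)/def2-SVP the barrier, counted from the reactant at its lowest located minimum, rises by 7.7 kcal/mol; both barriers are in electronic energy in the gas phase. Then, from B3LYP-D3(BJ)/def2-SVP to PBE0-D3(BJ)/def2-TZVP//B3LYP-D3(BJ)/def2-SVP the barrier, counted from the reactant at its lowest located minimum, rises by 3.6 kcal/mol; both barriers are in electronic energy in the gas phase.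

Where does the step lead? The path ends with a -7.9 kcal/mol reaction energy in electronic energy between the minima at the two ends of the path at ωB97M-V/def2-TZVP//B3LYP-D3(BJ)/def2-SVP in the gas phase. The same two minima carry a -12.8 kcal/mol reaction energy in electronic energy between the minima at the two ends of the path at B3LYP-D3(BJ)/def2-SVP in the gas phase. The two sides, taken apart, reach a -4.5 kcal/mol reaction energy in electronic energy between the separate, relaxed molecules of the two sides at ωB97M-V/def2-TZVP//B3LYP-D3(BJ)/def2-SVP in the gas phase. The blind forecast of -12.0 kcal/mol for the reaction energy in electronic energy between the separate, relaxed molecules of the two sides at ωB97M-V/def2-TZVP//B3LYP-D3(BJ)/def2-SVP in the gas phase turned out 7.5 kcal/mol too low.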